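The forecaster thought at once of a ring closure between a three-atom unit and a double bond. Before you follow that thought, fix the names: partner A is `CC[C:7](C)=[N+:4]=[N-:9]`, which bears N4, C7 and N9, and partner B is `[CH2:2]=[CH:5]C(N)=O`, which bears C2 and C5. Look at the whole change as drawn, `CC[C:7](C)=[N+:4]=[N-:9].NC(=O)[CH:5]=[CH2:2]>>CC[C@@:7]1(C)[N:4]=[N:9][C@@H:5](C(N)=O)[CH2:2]1`. Two new bonds are needed: C7-C2 forms and N9-C5 forms, and the ring of the drawn product counts five atoms.

Which end of partner A would seek which end of partner B? The forecaster reasoned that C7 should be the nucleophilic end of its molecule and that the unsubstituted methylene carbon should be the electrophilic end of the other. It reasoned that the main orbital interaction would run from a filled orbital centred on the diazo carbon into an empty orbital weighted on that methylene carbon. The forecaster therefore expected the carbon-carbon contact to be the tighter of the two at the saddle point, and it expected the nitrogen-carbon contact to be noticeably longer. The ethyl and methyl groups, it thought, would make the diazo carbon more nucleophilic and should widen that difference.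

How high a climb did it foresee? The forecaster argued that additions of this type should be facile. It reasoned that counting from a weakly bound pair would leave part of the cost of association already paid. As for the look of the saddle point, the forecaster judged that it would be early, since the ring was pictured by the forecaster as still open on the nitrogen side.

Now to the calculation, geometry first. The reacting atoms form a ring of five atoms at the saddle point, with the amide carbonyl group s-cis to the reacting double bond beside it. The optimised structure has C7-C2 measuring 2.19 Å at the transition state. The forecast of 2.22 Å for C7-C2 came out 0.03 Å too long, which counts as a hit. What about the other contact? There you find N9-C5 measuring 2.42 Å. On this second distance, the forecast of 2.52 Å for N9-C5 came out 0.10 Å too long, which counts as a hit.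

Next, how much bonding is there at these distances? One convention is needed here: by bond order is meant the Wiberg bond order in the IAO basis, by charge the IAO charge, at B3LYP-D3(BJ)/def2-SVP. With that settled, C7-C2 has made 36% of its change in bond order at the transition state, and N9-C5 has made 22% of its change in bond order. Across the pair, the two forming bonds have made 29% of their change in bond order on average. That brings you to the position of the saddle point along the path: the blind forecast that the transition state would be early holds: this is an early transition state.

The energy remains, and it too needs its convention. Note that barriers are counted from the complex of the two partners; unless something else is named they are given in free energy (low modes after Grimme, 1 M), in the gas phase, at ωB97M-V/def2-TZVP//B3LYP-D3(BJ)/def2-SVP. How high is the climb? The computed path shows a 12.0 kcal/mol barrier in free energy (low modes after Grimme, 1 M) above the complex of the two partners at ωB97M-V/def2-TZVP//B3LYP-D3(BJ)/def2-SVP in the gas phase. Set against that number, the blind forecast of 15.0 kcal/mol for the barrier in free energy (low modes after Grimme, 1 M) above the complex of the two partners at ωB97M-V/def2-TZVP//B3LYP-D3(BJ)/def2-SVP in the gas phase came out 3.0 kcal/mol too high.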